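`CN(C)C(=O)[C:6]1=[CH:11][C@H:1]2[O:10][C:3](=O)[C@:8]1(C(F)(F)F)[CH:2]=[CH:7]2`

Let us begin with what sits on the board. C8 is a quaternary bridgehead and carries the trifluoromethyl group. C1 is the other bridgehead, a methine bearing O10. C6 stands next to C8 and carries the dimethylamide group, and its double bond runs to C11. A lactone bridge spans the two bridgeheads: O10 is joined to C3, a carbonyl carbon, and C3 is joined to C8.

We write the step out in full: `CN(C)C(=O)[C:6]1=[CH:11][C@H:1]2[O:10][C:3](=O)[C@:8]1(C(F)(F)F)[CH:2]=[CH:7]2>>O=[C:3]=[O:10].CN(C)C(=O)[c:6]1[c:8](C(F)(F)F)[cH:2][cH:7][cH:1][cH:11]1`.

As drawn, from left to right, this step is a retro-Diels-Alder loss of carbon dioxide from the bicyclic adduct of a 2-pyrone and an alkyne.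

As drawn, two bonds break, C8-C3 and C1-O10. The bridge leaves as carbon dioxide, and the carbocycle ends as a benzene ring.

From the structures alone, one would expect both bonds to go in a single concerted process. The forecaster reasoned that the trifluoromethyl group would weaken C8-C3 somewhat. It reasoned that the dimethylamide group would mildly stabilise the transition state and the product. The forecaster judged that both groups would ease the step, but that two bonds would still have to stretch. The forecaster expected the benzene ring and the stable carbon dioxide to make the reaction strongly downhill.

Before any energy goes on the board, we fix the convention: energies are given in electronic energy at ωB97M-V/def2-TZVP//B3LYP-D3(BJ)/def2-SVP in the gas phase, unless something else is named, and a barrier is counted from the reactant at its lowest located minimum.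

So how high is the climb? For the saddle point, the calculation gives an 18.8 kcal/mol barrier in electronic energy above the reactant at its lowest located minimum at ωB97M-V/def2-TZVP//B3LYP-D3(BJ)/def2-SVP in the gas phase.

The blind forecast of 24.0 kcal/mol for the barrier in electronic energy above the reactant at its lowest located minimum at ωB97M-V/def2-TZVP//B3LYP-D3(BJ)/def2-SVP in the gas phase came out 5.2 kcal/mol too high.

Now we walk through the kinds of energy. Zero-point energy is the vibrational energy a molecule keeps even in its lowest vibrational state.

With that term included, we arrive at a 17.3 kcal/mol barrier in electronic energy with zero-point energy above the reactant at its lowest located minimum at ωB97M-V/def2-TZVP//B3LYP-D3(BJ)/def2-SVP in the gas phase. Enthalpy brings us to a 17.4 kcal/mol barrier in enthalpy above the reactant at its lowest located minimum at ωB97M-V/def2-TZVP//B3LYP-D3(BJ)/def2-SVP in the gas phase. Moving on, we write down a 17.7 kcal/mol barrier in free energy (harmonic, 1 atm) above the reactant at its lowest located minimum at ωB97M-V/def2-TZVP//B3LYP-D3(BJ)/def2-SVP in the gas phase. The Grimme treatment of the low modes leaves us with a 17.4 kcal/mol barrier in free energy (low modes after Grimme, 1 atm) above the reactant at its lowest located minimum at ωB97M-V/def2-TZVP//B3LYP-D3(BJ)/def2-SVP in the gas phase. For the other standard state, we have a 17.7 kcal/mol barrier in free energy (harmonic, 1 M) above the reactant at its lowest located minimum at ωB97M-V/def2-TZVP//B3LYP-D3(BJ)/def2-SVP in the gas phase and a 17.4 kcal/mol barrier in free energy (low modes after Grimme, 1 M) above the reactant at its lowest located minimum at ωB97M-V/def2-TZVP//B3LYP-D3(BJ)/def2-SVP in the gas phase.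

Where does the count start? So far it starts from the zero named at the outset. The path itself starts from a minimum of its own, and that start gives an 18.9 kcal/mol barrier in electronic energy above the minimum at the reactant end of the path at ωB97M-V/def2-TZVP//B3LYP-D3(BJ)/def2-SVP in the gas phase.

Now, where does the step lead? It delivers a reaction energy of -46.0 kcal/mol in electronic energy between the separate, relaxed molecules of the two sides at ωB97M-V/def2-TZVP//B3LYP-D3(BJ)/def2-SVP in the gas phase.

The blind forecast of -46.0 kcal/mol for the reaction energy in electronic energy between the separate, relaxed molecules of the two sides at ωB97M-V/def2-TZVP//B3LYP-D3(BJ)/def2-SVP in the gas phase came out exactly right, which counts as a hit.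

The path ends with a reaction energy of -49.5 kcal/mol in electronic energy between the minima at the two ends of the path at ωB97M-V/def2-TZVP//B3LYP-D3(BJ)/def2-SVP in the gas phase.

We also note a reaction energy of -55.3 kcal/mol in electronic energy between the minima at the two ends of the path at B3LYP-D3(BJ)/def2-SVP in the gas phase.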